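The two bonds to break in `O=[S:5]1(=O)[CH2:10][CH:2]=[CH:4][C:9](C2CC2)=[CH:6][CH2:8]1>>O=[S:5]=O.C1CC1/[C:9](=[CH:4]/[CH:2]=[CH2:10])[CH:6]=[CH2:8]` are C10-S5 and C8-S5, while C10-C2, C4-C9 and C6-C8 have to rise to double bonds. The step drawn here, read from left to right, is a cheletropic loss of sulfur dioxide from a 2,7-dihydrothiepine 1,1-dioxide to a hexa-1,3,5-triene whose middle double bond is cis along the chain. The reactant is a seven-membered ring of S5 and six carbons, running S5, C10, C2, C4, C9, C6, C8 and back to S5. S5 carries two doubly bonded oxygens and sits between two methylene carbons, C10 and C8. C2 and C4 share one ring double bond, and each bears one hydrogen. C9 and C6 share the other; C6 bears one hydrogen and C9 bears a cyclopropyl group. In the same step, C2-C4 drops to a single bond and C9-C6 drops to a single bond. S5 leaves with its two oxygens as sulfur dioxide, `O=S=O`. The six carbons come away as the open chain `[CH2:10]=[CH:2]/[CH:4]=[C:9](\[CH:6]=[CH2:8])C1CC1`, with C10 and C8 now methylene ends and the cyclopropyl group on C9, a carbon of the middle double bond. The geometries come from B3LYP-D3(BJ)/def2-SVP; the barriers, electronic energies in the gas phase, count from the reactant at its lowest located minimum. This step's barrier reads 34.6 kcal/mol at M06-2X/def2-TZVP and 37.7 kcal/mol at ωB97M-V/def2-TZVP, a move by +3.1 kcal/mol. Among the 137 steps of its class computed alike the median move is +2.7 kcal/mol; between +2.5 kcal/mol and +3.0 kcal/mol lie eight of ten: this step lies over the upper end of that span. Take what M06-2X/def2-TZVP gives for the barrier of a next step computed alike, add the class's median, and the result estimates the ωB97M-V/def2-TZVP barrier within an allowance of 0.3 kcal/mol: in the class itself that held for eight of ten or more of the steps. Left as they are, this step's two barriers are 3.1 kcal/mol apart; the sum with the median is 37.3 kcal/mol, 0.4 kcal/mol the distance left: outside the allowance. This step belongs to the 137 steps counted.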